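I start with what the forecaster could see: the structures, the bonds that change, and what was asked. It could see no number of the calculation, neither a length nor an energy. Here is the step as drawn: `C1COC(/[C:5](=[CH:1]\COC[CH:7]=[CH2:9])[CH:4]=[CH2:8])O1>>C1COC([C:5]2=[CH:4][CH2:8][CH2:9][C@@H:7]3COC[C@H:1]32)O1`.

The step drawn here, read from left to right, is an intramolecular Diels-Alder reaction.

I read the atoms off the drawing. C8 is a terminal methylene carbon, double-bonded to C4. C4 is bonded to C5. C5 is double-bonded to C1. So the diene runs C8, C4, C5, C1. C5 also carries the cyclic acetal. That acetal is a five-membered ring with two oxygens. C7 and C9 hold the other double bond, and C9 is its methylene end. A chain links C1 to C7: a methylene group, an ether oxygen, a second methylene group. I count three atoms in that tether.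

Now the changes. C1-C7 forms. C8-C9 forms. The product has a five-membered ring holding the ether oxygen, fused to a six-membered carbocycle. C1-C5 drops to a single bond. C4-C8 drops to a single bond. C7-C9 drops to a single bond. C5-C4 rises to a double bond. The saddle point in question is trans.

I follow the forecaster's reasoning next. The forecaster reasoned that no activating group would lower the barrier. It judged that the acetal on C5 would change the barrier little. The forecaster argued that a trans closure on so short a tether would push the barrier up. On the lengths, the forecaster reasoned that the tether would hold C7 close to C1. It expected C1-C7 to be clearly shorter than C8-C9 at the saddle point. The forecaster also expected a central transition state, with bond formation midway along the path.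

Now I turn to the calculation, and I take the barrier. Barriers are counted from the reactant at its lowest located minimum; unless something else is named they are given in electronic energy, in the gas phase, at ωB97M-V/def2-TZVP//B3LYP-D3(BJ)/def2-SVP. The climb comes out as a barrier of 24.5 kcal/mol in electronic energy above the reactant at its lowest located minimum at ωB97M-V/def2-TZVP//B3LYP-D3(BJ)/def2-SVP in the gas phase. The blind forecast of 28.0 kcal/mol for the barrier in electronic energy above the reactant at its lowest located minimum at ωB97M-V/def2-TZVP//B3LYP-D3(BJ)/def2-SVP in the gas phase came out 3.5 kcal/mol too high. The whole step has a reaction energy of -41.8 kcal/mol in electronic energy between the separate, relaxed molecules of the two sides at ωB97M-V/def2-TZVP//B3LYP-D3(BJ)/def2-SVP in the gas phase.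

Next I go to the saddle point itself. It is a true one, with a single imaginary frequency of 443i cm-1. I want the two forming bonds, one at a time. The optimised structure has C1-C7 at 2.19 Å at the transition state. The forecast of 2.15 Å for C1-C7 came out 0.04 Å too short, which counts as a hit. The other new bond stands as C8-C9 at 2.34 Å. The forecast of 2.38 Å for C8-C9 came out 0.04 Å too long, which counts as a hit. I look at the motion across the saddle. C1-C7 makes up 43% of the stretching of the two forming bonds in the imaginary mode. C8-C9 makes up 57% of the stretching of the two forming bonds in the imaginary mode.

One question remains: how far along the path is this point? Charges are IAO charges and bond orders are Wiberg bond orders in the IAO basis, at B3LYP-D3(BJ)/def2-SVP. The new bonds show C1-C7 with a bond order of 0.34 at the transition state and C8-C9 with a bond order of 0.33. The three old double bonds show C1-C5 with a bond order of 1.46, C4-C8 with a bond order of 1.56 and C7-C9 with a bond order of 1.54. The middle of the diene shows C5-C4 with a bond order of 1.33. I note a synchronicity of 0.99 at the transition state. Along the path the bonds change in one stage. C1-C7 has covered 34% of the way to its product bond order at the transition state. C8-C9 has covered 33% of the way to its product bond order. The two forming bonds have made 33% of their change in bond order on average. The blind forecast that the transition state would be central does not hold: this is an early transition state.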